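Two bonds have to be made in `C[Si](C)(C)O/[CH:4]=[CH:8]/[CH:9]=[CH2:5].FC(F)[CH:2]=[O:7]>>C[Si](C)(C)O[C@@H:4]1[CH:8]=[CH:9][CH2:5][O:7][C@H:2]1C(F)F`: C4-C2 and C5-O7. C4 and C5 are the two ends of the diene, and C2 and O7 are the carbon and the oxygen of the aldehyde. Let us walk round the rest of the drawing. C2-O7 drops to a single bond. C4-C8 drops to a single bond. C9-C5 drops to a single bond. C8-C9 rises to a double bond. We end with a six-membered ring of C4, C8, C9, C5, O7 and C2, so the trimethylsilyloxy group on C4 and the difluoromethyl group on C2 stand on neighbouring ring carbons. As drawn, from left to right, this step is a hetero-Diels-Alder reaction of a diene with a heterodienophile.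

The saddle point we have on the board is the exo one, and at it the reacting atoms form a ring of six atoms. We located it, with the minima on both sides, at B3LYP-D3(BJ)/def2-SVP in the gas phase; every other level here is a single point on those geometries. That leaves us two questions. How high is the barrier at the level of the geometry? And what number does each of the other levels put on this same saddle point?

For everything that comes now, unless the sentence names something else, read every energy as electronic energy at B3LYP-D3(BJ)/def2-SVP in the gas phase and every barrier as measured from the separated molecules. We begin where the structures were optimised, and there the calculation gives a barrier that comes to 15.4 kcal/mol in electronic energy above the separated molecules at B3LYP-D3(BJ)/def2-SVP in the gas phase. Staying on these structures, the first single point yields a barrier that comes to 14.5 kcal/mol in electronic energy above the separated molecules at B3LYP-D3(BJ)/6-31G(d)//B3LYP-D3(BJ)/def2-SVP in the gas phase. The second single point has a barrier that comes to 17.2 kcal/mol in electronic energy above the separated molecules at M06-2X/6-31G(d)//B3LYP-D3(BJ)/def2-SVP in the gas phase. The third, on the same structures again, gives a barrier that comes to 14.3 kcal/mol in electronic energy above the separated molecules at PBE0-D3(BJ)/def2-SVP//B3LYP-D3(BJ)/def2-SVP in the gas phase.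

Now the other end of the step. Where does the ring product lie relative to the two starting molecules, level by level? For the level of the geometry we write down a reaction energy of -29.9 kcal/mol in electronic energy between the separate, relaxed molecules of the two sides at B3LYP-D3(BJ)/def2-SVP in the gas phase. The first single point has a reaction energy of -30.9 kcal/mol in electronic energy between the separate, relaxed molecules of the two sides at B3LYP-D3(BJ)/6-31G(d)//B3LYP-D3(BJ)/def2-SVP in the gas phase. The second has a reaction energy of -38.0 kcal/mol in electronic energy between the separate, relaxed molecules of the two sides at M06-2X/6-31G(d)//B3LYP-D3(BJ)/def2-SVP in the gas phase. The third has a reaction energy of -37.6 kcal/mol in electronic energy between the separate, relaxed molecules of the two sides at PBE0-D3(BJ)/def2-SVP//B3LYP-D3(BJ)/def2-SVP in the gas phase.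

Now we set each single point against the geometry's own level, and we keep the same order on the board. What is the difference in the barrier in each case? For the first single point, going from B3LYP-D3(BJ)/def2-SVP to B3LYP-D3(BJ)/6-31G(d)//B3LYP-D3(BJ)/def2-SVP, in electronic energy in the gas phase, moves the barrier, counted from the separated molecules, by 0.9 kcal/mol: the two values count as about the same. For the second, going from B3LYP-D3(BJ)/def2-SVP to M06-2X/6-31G(d)//B3LYP-D3(BJ)/def2-SVP, in electronic energy in the gas phase, raises the barrier, counted from the separated molecules, by 1.8 kcal/mol. For the third, going from B3LYP-D3(BJ)/def2-SVP to PBE0-D3(BJ)/def2-SVP//B3LYP-D3(BJ)/def2-SVP, in electronic energy in the gas phase, lowers the barrier, counted from the separated molecules, by 1.1 kcal/mol. Outside that comparison, ωB97M-V/def2-TZVP, which benchmarks usually find more accurate, gives this step a barrier of 23.7 kcal/mol and a reaction energy of -30.2 kcal/mol on the same geometries.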